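The reaction as drawn is `C[C:3](=[O:2])/[CH:4]=[CH:7]\[O:1][C:6](=O)c1ccccc1F>>C/[C:3]([O:2][C:6](=O)c1ccccc1F)=[CH:4]/[CH:7]=[O:1]`. C6 carries a doubly bonded oxygen and a 2-fluorophenyl group, and it is joined to O1, which sits on C7. O2 is the ketone oxygen on C3, C3 also carries a methyl group, and C4 links C3 and C7. The acyl group moves from O1 to O2: O2-C6 forms and O1-C6 breaks. The second member is the same molecule with hydrogen on C6, `C[C:3](=[O:2])/[CH:4]=[CH:7]\[O:1][CH:6]=O`. The one change sits on C6 itself, the atom that gains one bond and loses another.

The forecaster pictured C6 turning roughly tetrahedral under attack by O2. With hydrogen on C6 the forecaster took the formyl group to be the most electrophilic acyl group of all, its carbonyl unconjugated and open to O2; that ranking is mistaken, as formyl outranks ordinary aroyl groups but not groups such as trifluoroacetyl. The forecaster expected the 2-fluorophenyl ring to give up some conjugation with the carbonyl, and that should add to the barrier. The forecaster judged that the pull of the fluorine would fail to recover that cost. The forecaster concluded that the hydrogen member would have the lower barrier, and it guessed at the size of the gap.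

Energies are given in electronic energy at ωB97M-V/def2-TZVP//B3LYP-D3(BJ)/def2-SVP in the gas phase, unless something else is named, and a barrier is counted from the reactant at its lowest located minimum. The blind forecast that the hydrogen member would have the lower barrier holds: the barrier in electronic energy above the reactant at its lowest located minimum at ωB97M-V/def2-TZVP//B3LYP-D3(BJ)/def2-SVP in the gas phase for the 2-fluorophenyl member, 17.7 kcal/mol, is higher than that for the hydrogen member, 15.9 kcal/mol. As for the size of the gap, the blind forecast of 3.0 kcal/mol for the gap by which the hydrogen member would lie below the other, both barriers taken in electronic energy above the reactant at its lowest located minimum at ωB97M-V/def2-TZVP//B3LYP-D3(BJ)/def2-SVP in the gas phase, came out 1.2 kcal/mol too large, which counts as a hit. With the 2-fluorophenyl group in place of hydrogen on C6, the barrier in electronic energy above the reactant at its lowest located minimum at ωB97M-V/def2-TZVP//B3LYP-D3(BJ)/def2-SVP in the gas phase of the 2-fluorophenyl member lies 1.8 kcal/mol above that of the hydrogen member.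

At the transition states the questions go to C6: how long is O2-C6, the bond that forms, and then O1-C6, the bond that breaks? O2-C6 at the transition state of the 2-fluorophenyl member, 1.72 Å, and O1-C6, 1.72 Å, are about the same. Turning to hydrogen on C6, O2-C6 at the transition state of the hydrogen member, 1.71 Å, and O1-C6, 1.70 Å, are about the same. Bond orders are Wiberg bond orders in the IAO basis and charges are IAO charges, at B3LYP-D3(BJ)/def2-SVP. On progress, at the transition state of the 2-fluorophenyl member, O1-C6 and O2-C6 are about equally far along. Seen along the whole path, the transition state is central in both members. Side by side, the two members are about the same in the O2-C6 distance, the O1-C6 distance, the charge on O2 and the charge on O1, all at the transition state. The carbon that carries the change is where the members part: the charge on C6 at the transition state of the 2-fluorophenyl member, 0.54 e, is more positive than that at the transition state of the hydrogen member, 0.42 e. At the far end of the step, with the acyl group on O2 in `C/C(=C/C=O)OC(=O)c1ccccc1F`, the reaction energy in electronic energy between the separate, relaxed molecules of the two sides at ωB97M-V/def2-TZVP//B3LYP-D3(BJ)/def2-SVP in the gas phase for the hydrogen member, 2.7 kcal/mol, and that for the 2-fluorophenyl member, 2.9 kcal/mol, are about the same. Finally, the method behind the geometries has its own pair of barriers: the barrier in electronic energy above the reactant at its lowest located minimum at B3LYP-D3(BJ)/def2-SVP in the gas phase for the 2-fluorophenyl member, 16.6 kcal/mol, is higher than that for the hydrogen member, 14.5 kcal/mol.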